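Which bonds have to be made and which broken in `COC(=O)[C:7]1=[C:2](c2ccccc2Cl)[C@@H:5]2O[C@H:1]1[CH:6]=[CH:4]2>>COC(=O)[C:7]#[C:2]c1ccccc1Cl.o1[cH:5][cH:4][cH:6][cH:1]1`?

The step drawn here, read from left to right, is a retro-Diels-Alder loss of an alkyne from a 7-oxanorbornadiene to a furan.

Between atoms that stand apart in the reactant, no new bond is made. C5-C2 breaks, and C1-C7 breaks. Every other change is one of bond order.

What holds these atoms together in the reactant? A six-membered carbon ring runs through C1, C7, C2, C5, C4 and C6, and one oxygen bridges C1 and C5. The bridge also closes two five-membered rings, one through C1, C7, C2 and C5, the other through C1, C6, C4 and C5. The six-membered ring holds two double bonds, C7-C2 and C4-C6.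

What sits on the reacting atoms? C7 carries the methyl ester group and is tied to C1. C2 carries a phenyl ring and is tied to C5; the chlorine stands on the ring carbon next to the one bonded to C2. C1 and C5 each carry one hydrogen and the bridging oxygen, and C4 and C6 each carry one hydrogen. No bond inside the ester group or the aryl ring changes, and both carbon-oxygen bonds of the bridge are present on each side of the reaction.

What is new once the two bonds are gone? C1, C6, C4, C5 and the oxygen now form the five-membered ring of furan: C5-C4 rises to a double bond, C6-C1 rises to a double bond, and C4-C6 drops to a single bond. C7 and C2 make up the open-chain alkyne, where C7-C2 rises to a triple bond between the ester group and the aryl ring.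

Both barriers are electronic energies in the gas phase, counted from the reactant at its lowest located minimum, on geometries from B3LYP-D3(BJ)/def2-SVP. The barrier of this step: 32.9 kcal/mol at B3LYP-D3(BJ)/def2-SVP; 40.2 kcal/mol at ωB97M-V/def2-TZVP; the move, +7.3 kcal/mol. For that change the class's median is +5.4 kcal/mol over 153 steps computed alike; eight of ten lie between +3.9 kcal/mol and +7.1 kcal/mol; this step lies over the upper end of that span. In eight of ten or more of these steps the class's median, added to the barrier at B3LYP-D3(BJ)/def2-SVP, gave the barrier at ωB97M-V/def2-TZVP to within 1.7 kcal/mol: on a next step of the class computed alike allow for that much. On this step itself 32.9 kcal/mol with the median added gives 38.3 kcal/mol, 1.9 kcal/mol from the 40.2 kcal/mol at ωB97M-V/def2-TZVP: outside that allowance.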